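Look at the groups on the reacting atoms, and read them from the reaction as drawn: `C/[N+:4]([CH2-:2])=[CH:5]\[C:6](C)=O.N#CC[CH:7]=[CH2:3]>>C[N:4]1[CH2:2][C@H:7](CC#N)[CH2:3][C@@H:5]1[C:6](C)=O`.

As drawn, from left to right, this step is a 1,3-dipolar cycloaddition of an azomethine ylide to an alkene.

What do you have in the ylide, `C/[N+:4]([CH2-:2])=[CH:5]\[C:6](C)=O`? Its nitrogen, N4, carries a methyl group and a positive formal charge. N4 is bonded to C2, a methylene end with a negative formal charge, and joined by a double bond to C5. Which groups sit on C5? One hydrogen and an acetyl group, whose carbonyl carbon is C6.

Now turn to the alkene, `N#CC[CH:7]=[CH2:3]`. Its double bond runs between C7 and C3. C3 is a terminal methylene carbon with two hydrogens. C7 has one hydrogen and a cyanomethyl group, a methylene carbon that carries the cyano group.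

Which bonds must change? Two new bonds form. C5-C3 joins the acetyl-bearing carbon of the ylide to the terminal carbon of the alkene, and C2-C7 joins the methylene end of the ylide to the alkene carbon with the cyanomethyl group. C3-C7 drops to a single bond, and so does N4-C5.

And what do you get? The product is `C[C:6](=O)[C@H:5]1[CH2:3][C@@H:7](CC#N)[CH2:2][N:4]1C`, with a new five-membered ring of N4, C2, C7, C3 and C5. N4 is now a neutral ring nitrogen with its methyl group. C2 and C3 are ring methylene carbons. C5 bears the acetyl group and C7 the cyanomethyl group, and as drawn both of these ring carbons are stereocentres.

Both barriers are electronic energies in the gas phase, counted from the complex of the two partners, on geometries from B3LYP-D3(BJ)/def2-SVP. A complex of the two molecules lies 8.0 kcal/mol below them at B3LYP-D3(BJ)/def2-SVP, and the saddle point 1.0 kcal/mol below them: counted from the separated molecules the barrier would be negative, so the barriers here count from the complex. Keep basis-set superposition in mind: with a double-zeta basis, partners that sit close use each other's basis functions, so the complex and the saddle point both come out a few kcal/mol too low relative to the separated molecules. This step's barrier is 7.0 kcal/mol at B3LYP-D3(BJ)/def2-SVP and 9.2 kcal/mol at ωB97M-V/def2-TZVP: it moves by +2.2 kcal/mol. Of its class 308 steps are computed alike: for them that move has a median of +1.5 kcal/mol, and eight of ten lie between +0.4 kcal/mol and +2.5 kcal/mol: this step lies inside that span. What to allow for on a next step of this class computed alike: 1.1 kcal/mol around the barrier at B3LYP-D3(BJ)/def2-SVP with the class's median added, as in eight of ten or more of these steps. On this step itself 7.0 kcal/mol with the median added gives 8.5 kcal/mol, 0.7 kcal/mol from the 9.2 kcal/mol at ωB97M-V/def2-TZVP: within that allowance; without the median added the miss is 2.2 kcal/mol; this step is itself among the 308 steps counted.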